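`O(c1c[cH:2][c:7]([c:5](c1)[CH3:6])-[c:1]1[n:8]2ncnc2cn[cH:4]1)c1c2ccoc2ccn1`, molecule A, starts at a pyridine ring fused to a furan, with the pyridine nitrogen standing beside the carbon that holds an ether oxygen. That oxygen leads to a methylbenzene ring and sits opposite C7 on it. From C7 the path crosses the bond C7-C1 into a triazolopyrazine, a pyrazine ring fused to a triazole ring that shares the nitrogen N8.

The step, each time, is a biaryl-type turn through the plane. Of the four atoms beside the axis of molecule A, C2 bears a hydrogen, C5 bears a methyl group, C4 bears a hydrogen and N8 belongs to a fused ring. Behind the energies and coordinates stands a neural network potential, OrbMol v2. Going through the plane brings C5 of molecule A past C4 and C2 past N8. The angle between the two ring planes of molecule A moves from about 55° through 0° at the transition state to about 60°. At the saddle point, where C5 of molecule A meets C4, H6···H4 is down to 1.92 Å.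

`[cH:15]1[c:9](-[c:11]2[c:13]3cc(C(NC[C@@H](N)C(=O)O)=O)[nH]c3cc[cH:16]2)[c:10]([CH3:12])ccc1`, molecule B, starts at a stereocentre that holds a carboxylic acid and a primary amine. A methylene group leads from this centre to an amide nitrogen, and the amide carbonyl is attached to the indole carbon beside the ring nitrogen. The benzene ring of the indole holds C11, and the bond C9-C11 joins it to a methylbenzene ring that has no further substituent.

Next to the axis of molecule B, C10 bears a methyl group, C15 bears a hydrogen, C13 belongs to a fused ring and C16 bears a hydrogen. In the flat form of molecule B C10 lines up with C16, and C15 with C13. The angle between the two ring planes of molecule B goes from about 60° before the turn to 0° in the transition structure and to about 60° after the turn. Where C10 of molecule B passes C16, the nearest approach is H12···H16 at 1.91 Å. The potential stands in for ωB97M-V in def2-TZVPD.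

`o1c(c[c:21]2c1c(N)n[cH:22][c:19]2-[c:24]1[c:20](n(C)n[cH:18]1)[CH3:17])-c1csc2c1ccnc2`, molecule C, starts at a thienopyridine, a thiophene ring fused to a pyridine ring. A thiophene carbon of this unit is bonded to the furan carbon beside the furan oxygen, and the furan is fused to a pyridine ring with an amino group on the carbon next to its nitrogen. That pyridine ring holds C19, and the bond C24-C19 joins it to a pyrazole ring with two adjacent nitrogens, one of which bears a methyl group.

Of the four atoms beside the axis of molecule C, C20 bears a methyl group, C18 bears a hydrogen, C21 belongs to a fused ring and C22 bears a hydrogen. In the flat form of molecule C C20 lines up with C22, and C18 with C21. Before the turn the twist about C24-C19 of molecule C is about 50°, at the saddle point 0°, after the turn about 50°. On the edge where C20 of molecule C faces C22, the closest contact at the saddle point is H17···H22 at 2.17 Å.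

How do the barriers of these three molecules rank? The scale is gas-phase electronic energy, from the starting form. The calculation finds a 3.7 kcal/mol barrier for molecule C and a saddle point 9.0 kcal/mol above the start for molecule A. The last profile holds a climb of 14.1 kcal/mol to the saddle point for molecule B. A single starting conformer stands behind each barrier. End minus start of molecule A comes to 0.0 kcal/mol, and the two count as level. Each molecule has one computed transition state here, and more may exist. End minus start of molecule B comes to 0.0 kcal/mol, and the two count as level. These molecules differ in more than the groups next to the axis. The end of molecule C lies at 0.1 kcal/mol against the start, which counts as level. Ranked by rising barrier: molecule C, molecule A, molecule B.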